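The reacting atoms can be read off the drawing. In the azide `CS(=O)(=O)[N:1]=[N+:5]=[N-:9]`, N1 carries the methylsulfonyl group, N5 stands in the middle of the chain and N9 is the unsubstituted terminal nitrogen. In the alkene `CC(=O)O[CH:6]=[CH2:7]`, C6 carries the oxygen of the acetate group, while C7 is a methylene end.

Either end of the azide chain can bond to either carbon of the alkene, and this gives a fork. On one path, N1-C7 and N9-C6 form: `CS(=O)(=O)[N:1]=[N+:5]=[N-:9].CC(=O)O[CH:6]=[CH2:7]>>CC(=O)O[C@@H:6]1[N:9]=[N:5][N:1](S(C)(=O)=O)[CH2:7]1`. This path goes by the name substituted carbon at terminal nitrogen. On the other, N1-C6 and N9-C7 form: `CS(=O)(=O)[N:1]=[N+:5]=[N-:9].CC(=O)O[CH:6]=[CH2:7]>>CC(=O)O[C@@H:6]1[N:1](S(C)(=O)=O)[N:5]=[N:9][CH2:7]1`. This path goes by the name substituted carbon at substituted nitrogen. Each product has a ring of five atoms, with the sulfonyl group on N1 and the acetate oxygen on C6. The two rings differ in which nitrogen is bonded to C6.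

The forecaster reasoned that the sulfonyl group would drain the azide chain. It reasoned that the acetoxy group would feed electrons into the alkene. To the forecaster, C7 should be the nucleophilic end of the alkene. It reasoned that C6 would carry any positive charge, and that the adjacent oxygen would stabilise it. The forecaster thought that N9 would be the electrophilic terminus, and that N1 would become the anionic nitrogen. It argued that pairing C7 with N9 and C6 with N1 would suit both the polarity and the orbital coefficients. The forecaster thought that the rival pairing would be a mismatch of both. The forecaster expected that the substituted carbon at substituted nitrogen path would have the lower barrier; it also guessed a size for the gap between the two paths.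

Unless something else is named, an energy here is an electronic energy at ωB97M-V/def2-TZVP on geometries from B3LYP-D3(BJ)/def2-SVP in the gas phase and a barrier is counted from the separated molecules. On the order of the two barriers, the blind forecast that the substituted carbon at substituted nitrogen path would have the lower barrier holds: the barrier in electronic energy above the separated molecules at ωB97M-V/def2-TZVP//B3LYP-D3(BJ)/def2-SVP in the gas phase on the substituted carbon at terminal nitrogen path, 21.1 kcal/mol, is higher than that on the substituted carbon at substituted nitrogen path, 19.7 kcal/mol. The blind forecast of 4.0 kcal/mol for the gap by which the substituted carbon at substituted nitrogen path would lie below the other, both barriers taken in electronic energy above the separated molecules at ωB97M-V/def2-TZVP//B3LYP-D3(BJ)/def2-SVP in the gas phase, came out 2.6 kcal/mol too large.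

The substituted carbon at substituted nitrogen path is favoured over the substituted carbon at terminal nitrogen path, of the paths computed. In the calculation, the barrier in electronic energy above the separated molecules at ωB97M-V/def2-TZVP//B3LYP-D3(BJ)/def2-SVP in the gas phase of the substituted carbon at substituted nitrogen path lies 1.4 kcal/mol below that of the substituted carbon at terminal nitrogen path.

What sets the two transition states apart? On both paths the reacting atoms form a ring of five atoms at the transition state, and the question becomes how the two forming bonds compare within each. For the progress of these bonds, the bond orders are of Wiberg's kind, in the IAO basis, at B3LYP-D3(BJ)/def2-SVP.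

Take the substituted carbon at terminal nitrogen path. There, N9-C6 at the transition state of the substituted carbon at terminal nitrogen path, 2.16 Å, is longer than N1-C7, 2.12 Å. The optimised structure also gives a measure of progress: N1-C7 has covered 36% of the way to its product bond order at the transition state of the substituted carbon at terminal nitrogen path, and N9-C6 has covered 36% of the way to its product bond order. Put directly, at the transition state of the substituted carbon at terminal nitrogen path, N9-C6 and N1-C7 are about equally far along.

The other path has its own pair of distances, and N9-C7 at the transition state of the substituted carbon at substituted nitrogen path, 2.07 Å, is shorter than N1-C6, 2.22 Å. In terms of progress, N1-C6 has covered 28% of the way to its product bond order at the transition state of the substituted carbon at substituted nitrogen path, and N9-C7 has covered 40% of the way to its product bond order. Along the two reaction coordinates, the transition state is early in both paths.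

The two products come next, the ring with C6 bonded to N9 and the ring with C6 bonded to N1, and the reaction energy in electronic energy between the separate, relaxed molecules of the two sides at ωB97M-V/def2-TZVP//B3LYP-D3(BJ)/def2-SVP in the gas phase on the substituted carbon at substituted nitrogen path, -32.0 kcal/mol, is lower than that on the substituted carbon at terminal nitrogen path, -29.0 kcal/mol.

The two saddle points can also be read with the method behind the geometries, and the barrier in electronic energy above the separated molecules at B3LYP-D3(BJ)/def2-SVP in the gas phase on the substituted carbon at terminal nitrogen path, 14.8 kcal/mol, is higher than that on the substituted carbon at substituted nitrogen path, 11.2 kcal/mol.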